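In `CC(=O)Oc1ccc([C:2]#[N+:5][S-:8])cc1.Cl[C:7]#[CH:9]>>CC(=O)Oc1ccc(-[c:2]2[n:5][s:8][cH:9][c:7]2Cl)cc1`, C2-C7 and S8-C9 are the two bonds to be made. As drawn, from left to right, this step is a 1,3-dipolar cycloaddition of a nitrile sulfide to an alkyne.

What does the first molecule bring? `CC(=O)Oc1ccc([C:2]#[N+:5][S-:8])cc1` holds a chain of three atoms: C2, N5 and S8. C2 is joined to N5 by a triple bond and carries a benzene ring. N5 bears a formal positive charge and S8 a formal negative charge, and S8 has N5 as its only neighbour. Opposite C2 on the benzene ring sits an acetate ester, bound through its oxygen. This group stands apart from every bond change in the drawing.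

What does the second molecule bring? `Cl[C:7]#[CH:9]` is an alkyne of two carbons, with C7 and C9 joined by a triple bond. C7 carries chlorine and C9 carries hydrogen.

Which end meets which? The two ends of the alkyne differ, and the drawing pairs them in one way. C2-C7 forms between the aryl-bearing carbon and the chlorine-bearing carbon. S8-C9 forms between the sulfur and the hydrogen-bearing carbon.

What becomes of the bonds already there? No bond breaks as drawn. C2-N5 and C7-C9, each a triple bond on the left, stand on the right as bonds of a ring. The formal charges on N5 and S8 are gone.

The product, `CC(=O)Oc1ccc(-[c:2]2[n:5][s:8][cH:9][c:7]2Cl)cc1`, holds one new five-membered ring of one nitrogen, one sulfur and three carbons. In it C2 bears the benzene ring, C7 bears chlorine, C9 bears hydrogen, and S8 has N5 and C9 as neighbours.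

The geometries come from B3LYP-D3(BJ)/def2-SVP; the barriers, electronic energies in the gas phase, count from the separated molecules. Between B3LYP/def2-SVP and B3LYP-D3(BJ)/def2-SVP this step's barrier moves by -7.6 kcal/mol: from 16.1 kcal/mol to 8.5 kcal/mol. The 298 steps of its class computed alike show -8.1 kcal/mol in the median for that change, eight of ten between -10.0 kcal/mol and -6.1 kcal/mol: this step lies inside that span. For a next step of this class computed alike: add the class's median to the barrier at B3LYP/def2-SVP and allow for 2.0 kcal/mol: so near the sum came to the barrier at B3LYP-D3(BJ)/def2-SVP in eight of ten or more of these steps. Held against this step: the sum, 8.0 kcal/mol, lies 0.5 kcal/mol from the barrier at B3LYP-D3(BJ)/def2-SVP, 8.5 kcal/mol: inside the allowance.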